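`CC(C)[N+:8]([B-:9](Cl)(Cl)[CH2:4][CH:2]=[CH2:6])=[CH2:5]`

Boron B9 carries two chlorine atoms and an allyl chain bonded through C4, whose far end is the alkene carbon C6. Next to boron stands N8, which bears an isopropyl group and a double bond to the methylene carbon C5; N8 has a formal positive charge and B9 a formal negative one. The step as drawn is `CC(C)[N+:8]([B-:9](Cl)(Cl)[CH2:4][CH:2]=[CH2:6])=[CH2:5]>>CC(C)[N:8]([B:9](Cl)Cl)[CH2:5][CH2:6][CH:2]=[CH2:4]`. As drawn, from left to right, this step is a transfer of the allyl group from boron to the imine carbon within the adduct of an allylborane with an imine, over a ring of six, giving an aminoborane. Reading the two sides against each other, C6-C5 forms and C4-B9 breaks. C2-C4 rises to a double bond, while C6-C2 and N8-C5 each drop to a single bond. N8 and B9 stay joined on both sides, the isopropyl group and both chlorine atoms stay where they are, and in the product both formal charges have gone. At the transition state the reacting atoms form a ring of six atoms, in a chair. This one saddle point raises a plain question: how high is the barrier? To which kind of energy does a number belong, and from which point does its count start? Energies are given in electronic energy at ωB97M-V/def2-TZVP//B3LYP-D3(BJ)/def2-SVP in the gas phase and a barrier is counted from the reactant at its lowest located minimum, unless something else is named. On that footing the saddle point has a barrier of 11.5 kcal/mol above the reactant at its lowest located minimum, in electronic energy at ωB97M-V/def2-TZVP//B3LYP-D3(BJ)/def2-SVP in the gas phase. Next on the ladder of energies comes a barrier of 12.0 kcal/mol above the reactant at its lowest located minimum, in electronic energy with zero-point energy at ωB97M-V/def2-TZVP//B3LYP-D3(BJ)/def2-SVP in the gas phase. The following rung carries a barrier of 11.1 kcal/mol above the reactant at its lowest located minimum, in enthalpy at ωB97M-V/def2-TZVP//B3LYP-D3(BJ)/def2-SVP in the gas phase. The free energy of activation is the difference in free energy between the saddle point and the starting point of the count. This step has a barrier of 13.3 kcal/mol above the reactant at its lowest located minimum, in free energy (harmonic, 1 atm) at ωB97M-V/def2-TZVP//B3LYP-D3(BJ)/def2-SVP in the gas phase. Two further choices belong to this quantity: the treatment of the low modes and the standard state. Another treatment of the low modes yields a barrier of 12.9 kcal/mol above the reactant at its lowest located minimum, in free energy (low modes after Grimme, 1 atm) at ωB97M-V/def2-TZVP//B3LYP-D3(BJ)/def2-SVP in the gas phase. A change of standard state gives a barrier of 13.3 kcal/mol above the reactant at its lowest located minimum, in free energy (harmonic, 1 M) at ωB97M-V/def2-TZVP//B3LYP-D3(BJ)/def2-SVP in the gas phase. Both choices made at once lead to a barrier of 12.9 kcal/mol above the reactant at its lowest located minimum, in free energy (low modes after Grimme, 1 M) at ωB97M-V/def2-TZVP//B3LYP-D3(BJ)/def2-SVP in the gas phase. From where is the barrier counted? A second starting point lies at the end of the path itself, and the count from there gives a barrier of 11.5 kcal/mol above the minimum at the reactant end of the path, in electronic energy at ωB97M-V/def2-TZVP//B3LYP-D3(BJ)/def2-SVP in the gas phase. Where does the step lead? The step has a reaction energy of -18.0 kcal/mol between the minima at the two ends of the path, in electronic energy at ωB97M-V/def2-TZVP//B3LYP-D3(BJ)/def2-SVP in the gas phase. The path shows a reaction energy of -18.3 kcal/mol between the minima at the two ends of the path, in electronic energy at B3LYP-D3(BJ)/def2-SVP in the gas phase.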